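The bonds to be made and broken are read from the drawing `C/[CH:7]=[N+:1](/C)[O-:3].C/[CH:2]=[CH:8]/[N+](=O)[O-]>>C[C@@H:7]1[N:1](C)[O:3][C@H:8]([N+](=O)[O-])[C@H:2]1C`: C7-C2 and O3-C8 form, two new bonds between the partners, C7-N1 drops to a single bond, and C2-C8 drops to a single bond. C7 carries a methyl group and is joined to N1, which holds a second methyl group and O3; on the other molecule, C2 carries a methyl group and C8 the nitro group. In the drawn product, C7, N1, O3, C8 and C2 make up a ring of five atoms.

The step drawn here, read from left to right, is a 1,3-dipolar cycloaddition of a nitrone to an alkene.

The saddle point on this path is exo, and there the reacting atoms form a ring of five atoms. It and the minima on both sides were optimised at B3LYP-D3(BJ)/def2-SVP; every other level below is a single point on those geometries. Two questions stay open. How high does this saddle point stand at the level that located it? And how far does that number differ from level to level?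

The setting, unless another is named: electronic energy, B3LYP-D3(BJ)/def2-SVP, the gas phase, with a barrier measured from the separated molecules. Here the climb to the saddle point comes out as a 6.7 kcal/mol barrier at B3LYP-D3(BJ)/def2-SVP in the gas phase, in electronic energy, above the separated molecules. The step as a whole comes with a -31.1 kcal/mol reaction energy at B3LYP-D3(BJ)/def2-SVP in the gas phase, in electronic energy, between the separate, relaxed molecules of the two sides.

Next stands the level with the dispersion term removed, which gives a 15.7 kcal/mol barrier at B3LYP/def2-SVP//B3LYP-D3(BJ)/def2-SVP in the gas phase, in electronic energy, above the separated molecules. For the whole step, the calculation then has a -23.8 kcal/mol reaction energy at B3LYP/def2-SVP//B3LYP-D3(BJ)/def2-SVP in the gas phase, in electronic energy, between the separate, relaxed molecules of the two sides. At B3LYP-D3(BJ)/def2-SVP, in electronic energy, the D3(BJ) dispersion term lowers the barrier, counted from the separated molecules, by 9.0 kcal/mol.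

Now the basis set changes and the dispersion term stays, and the saddle point carries a 13.6 kcal/mol barrier at B3LYP-D3(BJ)/def2-TZVP//B3LYP-D3(BJ)/def2-SVP in the gas phase, in electronic energy, above the separated molecules. The two sides of the step are then separated by a -23.4 kcal/mol reaction energy at B3LYP-D3(BJ)/def2-TZVP//B3LYP-D3(BJ)/def2-SVP in the gas phase, in electronic energy, between the separate, relaxed molecules of the two sides. From B3LYP-D3(BJ)/def2-SVP to B3LYP-D3(BJ)/def2-TZVP//B3LYP-D3(BJ)/def2-SVP the barrier, counted from the separated molecules, rises by 6.9 kcal/mol; both barriers are in electronic energy in the gas phase.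

On that basis set, another functional returns an 11.2 kcal/mol barrier at PBE0-D3(BJ)/def2-TZVP//B3LYP-D3(BJ)/def2-SVP in the gas phase, in electronic energy, above the separated molecules. Its figure for the whole step is a -32.2 kcal/mol reaction energy at PBE0-D3(BJ)/def2-TZVP//B3LYP-D3(BJ)/def2-SVP in the gas phase, in electronic energy, between the separate, relaxed molecules of the two sides. From B3LYP-D3(BJ)/def2-SVP to PBE0-D3(BJ)/def2-TZVP//B3LYP-D3(BJ)/def2-SVP the barrier, counted from the separated molecules, rises by 4.5 kcal/mol; both barriers are in electronic energy in the gas phase.

A third functional on the same basis set returns a 13.9 kcal/mol barrier at ωB97M-V/def2-TZVP//B3LYP-D3(BJ)/def2-SVP in the gas phase, in electronic energy, above the separated molecules. The whole step there comes with a -35.1 kcal/mol reaction energy at ωB97M-V/def2-TZVP//B3LYP-D3(BJ)/def2-SVP in the gas phase, in electronic energy, between the separate, relaxed molecules of the two sides. From B3LYP-D3(BJ)/def2-SVP to ωB97M-V/def2-TZVP//B3LYP-D3(BJ)/def2-SVP the barrier, counted from the separated molecules, rises by 7.2 kcal/mol; both barriers are in electronic energy in the gas phase.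

The last level returns to the basis set of the optimisation, and with yet another functional it gives an 8.8 kcal/mol barrier at ωB97X-D/def2-SVP//B3LYP-D3(BJ)/def2-SVP in the gas phase, in electronic energy, above the separated molecules. For the whole step, the calculation there has a -38.0 kcal/mol reaction energy at ωB97X-D/def2-SVP//B3LYP-D3(BJ)/def2-SVP in the gas phase, in electronic energy, between the separate, relaxed molecules of the two sides. From B3LYP-D3(BJ)/def2-SVP to ωB97X-D/def2-SVP//B3LYP-D3(BJ)/def2-SVP the barrier, counted from the separated molecules, rises by 2.1 kcal/mol; both barriers are in electronic energy in the gas phase.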